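`C[C:4]#[N+:9][CH2-:7].C1[CH:6]=[CH:3]1`

On seeing the two structures, the forecaster thought of a ring closure in which a three-atom unit adds across a double bond. It reasoned that the carbon ends C4 and C7, with N9 between them, would each bond to one carbon of the ring alkene.

What do the drawn structures say? Partner A is `[CH2-:7][N+:9]#[C:4]C`, which bears C4, C7 and N9, and partner B is `[CH:3]1=[CH:6]C1`, which bears C3 and C6. C4 carries a methyl group and is drawn with a triple bond to N9, which bears the formal positive charge. C7 is a methylene end with the formal negative charge. C3 and C6 share the double bond of a three-membered ring. In the product, written `C[C:4]1=[N:9][CH2:7][C@@H:3]2C[C@H:6]12`, C4-C6 forms and C7-C3 forms. The new five-membered ring shares the edge C6-C3 with the three-membered ring.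

How high would the barrier be? The forecaster judged both molecules to be exceptionally reactive. It reasoned that the filled orbital of the three-atom unit would lie high and close to the empty orbital of the alkene. It also expected the ring alkene to gain a great deal once its double bond gives way to single bonds. The forecaster thought that the reaction would release much energy, since two pi bonds would become two sigma bonds and the charge separation would vanish. A very small barrier was therefore expected.

Where would the saddle point lie? The forecaster expected it to come early, with both new bonds still long.

Would the two new bonds be alike? The forecaster reasoned that C7 should be the more nucleophilic end (probably a mistake, as in a simple nitrile ylide that end is usually the nitrile carbon, here C4), so that its bond to C3 should be the shorter one. It thought that C4 would stay behind, since the methyl group would shield it. The forecaster concluded that C4-C6 should be the longer distance.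

Now the geometry of the optimised saddle point, starting at the methyl-bearing end. The calculation places C4-C6 at 2.51 Å at the transition state, against C4-C6 at 1.50 Å at the product end of the path. For that distance, the blind forecast of 2.45 Å for C4-C6 at the transition state came out 0.06 Å too short, which counts as a hit.

At the methylene end the same structure has C7-C3 at 2.61 Å, and the finished bond is C7-C3 at 1.53 Å at the product end of the path. The blind forecast of 2.25 Å for C7-C3 at the transition state came out 0.36 Å too short. The guess that C4-C6 would be the longer distance did not hold: it is the shorter of the two.

How far has the bonding come at that point? A convention is needed here: bond orders are Wiberg bond orders in the IAO basis and charges are IAO charges, at B3LYP-D3(BJ)/def2-SVP. By that count, the bond order of C4-C6 at the transition state, 0.18, and that of C7-C3, 0.17, are about the same. Between the alkene carbons the structure keeps a C6-C3 bond order of 1.74 at the transition state. As a share of the whole change, the two forming bonds have made 16% of their change in bond order on average. On the position of the saddle point, the blind forecast that the transition state would be early holds: the saddle point is early.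

What does it cost to get there? The convention for the energies: barriers are counted from the separated molecules; unless something else is named they are given in electronic energy, in the gas phase, at B3LYP-D3(BJ)/def2-TZVP//B3LYP-D3(BJ)/def2-SVP. Bending the two molecules into their shapes at the saddle point has a price, and the electronic distortion energy of partner A at B3LYP-D3(BJ)/def2-SVP in the gas phase, 6.0 kcal/mol, is larger than that of partner B, 2.7 kcal/mol. Against that stands an electronic interaction energy of -9.6 kcal/mol between the two distorted partners at the transition state at B3LYP-D3(BJ)/def2-SVP in the gas phase. The geometry level itself yields a barrier of -1.0 kcal/mol in electronic energy above the separated molecules at B3LYP-D3(BJ)/def2-SVP in the gas phase. With the energy taken again on that geometry, the result is a barrier of 0.5 kcal/mol in electronic energy above the separated molecules at B3LYP-D3(BJ)/def2-TZVP//B3LYP-D3(BJ)/def2-SVP in the gas phase. Set against this number, the blind forecast of 4.0 kcal/mol for the barrier in electronic energy above the separated molecules at B3LYP-D3(BJ)/def2-TZVP//B3LYP-D3(BJ)/def2-SVP in the gas phase came out 3.5 kcal/mol too high.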